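The bonds to break in `C[C@@H:8]1[CH:6]=[C:3](OC(F)(F)F)[CH2:5][N:9]=[N:2]1>>C/[CH:8]=[CH:6]\[C:3](OC(F)(F)F)=[CH2:5].[N:9]#[N:2]` are C8-N2 and C5-N9, and the change as drawn joins no two atoms that were apart. Both are single bonds from carbon to nitrogen.

Start with `C[C@@H:8]1[CH:6]=[C:3](OC(F)(F)F)[CH2:5][N:9]=[N:2]1`, a six-membered ring with C8, C6, C3, C5, N9 and N2 in that order around it. C8 carries the methyl group and a hydrogen, and it is bonded to N2 and C6. C6 is joined to C3 by the carbon-carbon double bond of the ring. C3 carries the trifluoromethoxy group through its oxygen. C5 is a methylene group lying between C3 and N9. N9 and N2 are joined by a double bond, and neither nitrogen carries a hydrogen.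

Cut C8-N2 and C5-N9 and nothing ties the nitrogen pair to the carbons, so it leaves as dinitrogen. The four carbons C8, C6, C3 and C5 stay behind as an open chain, and the two end carbons of that chain have each given up a bond to nitrogen. The drawn product settles this with a new pattern of double bonds, in the diene `[CH2:5]=[C:3](/[CH:6]=[CH:8]\C)OC(F)(F)F`. C5 is now a methylene end, and the trifluoromethoxy group still stands on C3 with none of its own bonds changed. In the diene the methyl group and C3 stand cis across C8-C6. All six bond changes belong to this one step. What does that step cost?

No structure was relaxed in a solvent: each number there rests on single points at the gas-phase geometries and is set against the gas phase; energies are electronic, at B3LYP-D3(BJ)/def2-SVP, the barrier counted from the minimum at the reactant end of the path; 0.5 kcal/mol or less counts as about the same. The calculation finds a barrier of 11.6 kcal/mol in the gas phase for this step. With the conductor-like model, acetonitrile raises the barrier by 1.9 kcal/mol; toluene raises it by 1.1 kcal/mol. With SMD, acetonitrile raises the barrier by 2.6 kcal/mol; toluene raises it by 1.4 kcal/mol. The two continuum models part most for acetonitrile: SMD gives a barrier 0.7 kcal/mol higher than the conductor-like model. The charges are IAO charges. The labelled atoms are the methyl-bearing carbon C8, its neighbour C6, C3 with the trifluoromethoxy group, the methylene carbon C5 and the two nitrogens N9 and N2: C8-N2 and C5-N9 break, C8-C6 and C3-C5 each rise to a double bond, C6-C3 drops to a single bond, and N9-N2 rises to a triple bond. The labelled atoms bear about as much charge, whatever its sign, at the transition state as at the reactant end of the path. Take 100 steps computed alike whose labelled atoms bear about as much charge, signs aside, at the transition state: acetonitrile in the conductor-like model lowers the barrier in 48 of them, leaves it about the same in 35 and raises it in 17; this step is among the 17 with the higher barrier; in SMD acetonitrile raises this step's barrier.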